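One bond has to be broken, and no new bond has to be made between atoms that start apart, in the ring opening `C[C@:2]1(c2ccccn2)[CH2:6][CH:7]=[N:1]1>>C/[C:2](c1ccccn1)=[N:1]/[CH:7]=[CH2:6]`. The reactant is a four-membered ring of N1, C2, C6 and C7 with one nitrogen atom and one double bond, which lies between C7 and N1. C2 is the saturated ring carbon next to N1; it is a stereocentre and bears a methyl group and a pyridyl group, attached through the pyridine carbon that neighbours the pyridine nitrogen. C6 is a methylene carbon between C2 and C7, and C7 carries one hydrogen. C6-C2, between the methylene carbon and the carbon with both substituents, breaks, and the ring opens to a chain. C7-N1 drops to a single bond. C6-C7 rises to a double bond, and C6 becomes a terminal methylene end. N1-C2 rises to a double bond, and C2 is no longer a stereocentre.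

This reaction's class has a card (the numbers of one class's reactions, counted together), which rests on 46 reactions of our own computing; each is, as drawn, a four-electron ring opening of a 1-azetine; without exception they start from a 1-azetine with a methoxy or phenyl group at position 2 and a group at position 4, or a 4-methyl-1-azetine with a second group at position 4; the card takes, of each reaction, the path that forms the new carbon-nitrogen double bond in the (Z) form. Energies are electronic energies at ωB97M-V/def2-TZVP//B3LYP-D3(BJ)/def2-SVP in the gas phase; a barrier counts from the minimum at the reactant end of the path. The card's barriers: median 37.6 kcal/mol; eight in ten from 35.7 kcal/mol to 41.6 kcal/mol. Estimating each member by the median of all the others gives a mean absolute error of 1.8 kcal/mol, and 65% of the members come out within two kcal/mol. Left out in its turn, this reaction is given 37.7 kcal/mol. Calculated, this reaction's barrier is 36.5 kcal/mol. That lies inside the span of the card's middle eight tenths. By 1.2 kcal/mol the estimate is too high: a miss smaller than the card's mean error, 1.8 kcal/mol. At the saddle point, C6-C2 measures 2.15 Å to 2.19 Å in eight of ten of the card's reactions, 2.17 Å by the card's estimate and 2.16 Å in the calculation.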